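`CCOC(=O)c1cccc([C:8]2=[CH:10][C:3](=[O:6])[C:4](=[O:7])[O:1]2)c1`

C8 carries an aryl ring with an ethyl ester group in the meta position, and C8 is double-bonded to C10, which bears one hydrogen. C3 and C4 are neighbouring carbonyl carbons, with O6 on C3 and O7 on C4. O1 joins C4 to C8 and closes a five-membered ring. The reaction as drawn is `CCOC(=O)c1cccc([C:8]2=[CH:10][C:3](=[O:6])[C:4](=[O:7])[O:1]2)c1>>CCOC(=O)c1cccc([C:8]([CH:10]=[C:3]=[O:6])=[O:1])c1.[C-:4]#[O+:7]`. As drawn, from left to right, this step is a loss of carbon monoxide from a furan-2,3-dione to an alpha-oxoketene.

Two bonds break, O1-C4 and C4-C3, and C4 leaves with O7 as carbon monoxide. In the drawn product O1-C8 rises to a double bond and C3-C10 rises to a double bond, while C10-C8 drops to a single bond.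

The forecaster reasoned that O1-C4 was the weaker of the two bonds. It reasoned that a lone pair on O1 could pass into a double bond to C8 as that bond stretched. C4-C3 was expected to break afterwards, as C3 and O6 straightened into the ketene. The forecaster expected a path in two stages, with a stretched region before the second bond let go. The forecaster pictured a central transition state, roughly midway between the geometries of reactant and product. The forecaster argued that the gain of the ketene and of the triple bond of carbon monoxide should hold the barrier down; it reasoned that breaking a carbon-oxygen single bond would still cost energy.

Throughout, energies are given in electronic energy at B3LYP-D3(BJ)/def2-SVP in the gas phase, unless something else is named, and a barrier is counted from the minimum at the reactant end of the path. Likewise, the bond orders are of Wiberg's kind, in the IAO basis and the charges are IAO charges. The bonds to watch at C4 are O1-C4 and C4-C3: 2% into the stretch of the path in which the bonds change, the electronic energy at B3LYP-D3(BJ)/def2-SVP in the gas phase stands at 5.4 kcal/mol above the minimum at the reactant end of the path; O1-C4 is 1.48 Å long (bond order 0.88), C4-C3 is 1.62 Å long (0.84).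

Where does the transition state lie? The transition state lies at 48% of the stretch of the path in which the bonds change.

How far have O1-C4 and C4-C3 changed by then? The blind forecast that the transition state would be central does not hold: the two breaking bonds have made 67% of their change in bond order at the transition state, on average: by that measure (under 40% early, over 60% late) it is late; where it lies on the way, in per cent of the stretch, is another measure.

Do O1-C4 and C4-C3 change together or one after the other? The blind forecast that O1-C4 would change before C4-C3 along the path holds: along the path C4-C3 lags behind O1-C4. For the two bonds taken singly, O1-C4 reaches half of its change at 26% of the stretch of the path in which the bonds change, and C4-C3 reaches half of its change at 43% of that stretch.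

And the shape of the path? The blind forecast that the path would run in two stages does not hold: the path runs in one stage.

How high is the transition state? The calculation finds a 27.8 kcal/mol barrier in electronic energy above the minimum at the reactant end of the path at ωB97M-V/def2-TZVP//B3LYP-D3(BJ)/def2-SVP in the gas phase. Beside it stands a 27.9 kcal/mol barrier in electronic energy above the minimum at the reactant end of the path at B3LYP-D3(BJ)/def2-SVP in the gas phase. The blind forecast of 32.0 kcal/mol for the barrier in electronic energy above the minimum at the reactant end of the path at B3LYP-D3(BJ)/def2-SVP in the gas phase lies 4.1 kcal/mol over the calculated value.

Watch O1-C4 and C4-C3 once more: 73% into the stretch of the path in which the bonds change, the electronic energy at B3LYP-D3(BJ)/def2-SVP in the gas phase stands at 25.6 kcal/mol above the minimum at the reactant end of the path; O1-C4 is 2.29 Å long (bond order 0.12), C4-C3 is 2.40 Å long (0.13).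

At 73% of that stretch the path is not yet at its end: the energy there lies 7.2 kcal/mol above the minimum at the product end of the path. The calculation gives a reaction energy of 18.4 kcal/mol in electronic energy between the minima at the two ends of the path at B3LYP-D3(BJ)/def2-SVP in the gas phase.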